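How close can somebody get to the barrier and the transition state of this step from the structures alone?

Start with what the forecaster could see, and what not. The forecaster saw the structures, the bonds that change, the level and the medium. It saw no number of the calculation. The reaction as drawn is `O=c1o[cH:2][cH:7][cH:8][cH:1]1.CO[C:6](C)=[CH2:5]>>CO[C@@:6]1(C)[C@@H:2]2OC(=O)[C@@H:1]([CH:8]=[CH:7]2)[CH2:5]1`. As drawn, from left to right, this step is a Diels-Alder reaction of a 2-pyrone with an alkene. Partner A is `O=c1[cH:1][cH:8][cH:7][cH:2]o1`, which bears C1, C2, C7 and C8, and partner B is `[CH2:5]=[C:6](C)OC`, which bears C5 and C6.

Read the structures first. In partner A, C1 is bonded to the carbonyl carbon of the ring, and C2 is bonded to the ring oxygen. In partner B, C6 carries the methoxy group and the methyl group, and C5 is the methylene end. The new bonds are C1-C5 and C2-C6.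

The forecaster reasoned that the carbonyl group conjugated with the ring would make partner A electron-poor. It reasoned that the methoxy group on C6 would make partner B electron-rich and push density onto C5. The forecaster expected the main orbital interaction to run from partner B toward partner A. The forecaster expected C1-C5 to develop first and to be advanced at the transition state. It expected C2-C6 to stay long at the more cationic carbon C6. The forecaster guessed a length for each of the two bonds from this reasoning.

The barrier came next. The forecaster thought that the ring would have to give up some delocalization on pyramidalizing at C1 and C2. It argued that forming a bond at the tertiary carbon C6 would add to the cost. Bringing two molecules together should carry an entropic penalty, while the donor power of partner B should lower the cost somewhat. The forecaster inferred one figure for the free-energy barrier from these items. The forecaster concluded that the ring geometry would be roughly midway between the flat reactant and the boat-like product, and that the transition state would be central.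

Now to the calculation. Unless something else is named, an energy here is a free energy (harmonic, 1 M) at ωB97M-V/def2-TZVP on geometries from B3LYP-D3(BJ)/def2-SVP in the gas phase and a barrier is counted from the separated molecules. The calculation gives a 40.9 kcal/mol barrier in free energy (harmonic, 1 M) above the separated molecules at ωB97M-V/def2-TZVP//B3LYP-D3(BJ)/def2-SVP in the gas phase. The blind forecast of 27.0 kcal/mol for the barrier in free energy (harmonic, 1 M) above the separated molecules at ωB97M-V/def2-TZVP//B3LYP-D3(BJ)/def2-SVP in the gas phase lies 13.9 kcal/mol under the calculated value. For the step from end to end, the computed value is a reaction energy of -7.8 kcal/mol in free energy (harmonic, 1 M) between the separate, relaxed molecules of the two sides at ωB97M-V/def2-TZVP//B3LYP-D3(BJ)/def2-SVP in the gas phase.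

Turn to the frontier orbitals. The gap from the HOMO of partner A to the LUMO of partner B at B3LYP-D3(BJ)/def2-SVP, 7.7 eV, is larger than the gap from the HOMO of partner B to the LUMO of partner A at B3LYP-D3(BJ)/def2-SVP, 4.2 eV. Bond orders are Wiberg bond orders in the IAO basis and charges are IAO charges, at B3LYP-D3(BJ)/def2-SVP. At the saddle point, partner A has taken up 0.10 e of charge at the transition state, and partner B has given up 0.10 e of charge at the transition state.

What about the geometry of that saddle point? The optimised structure has C1-C5 at 2.16 Å at the transition state. The forecast of 2.05 Å for C1-C5 is 0.11 Å shorter than the calculated value and counts as a hit. The same structure has C2-C6 at 2.19 Å. The forecast of 2.55 Å for C2-C6 is 0.36 Å longer than the calculated value. The motion across the barrier appears as a single imaginary frequency of 529i cm-1. In that mode, C1-C5 makes up 46% of the stretching of the two forming bonds in the imaginary mode, and C2-C6 makes up 54% of the stretching of the two forming bonds in the imaginary mode.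

Bonding comes next. The two forming bonds carry a bond order of 0.43 for C1-C5 at the transition state and a bond order of 0.37 for C2-C6. Within the ring of partner A, the computed structure has a bond order of 1.50 for C8-C7, a bond order of 1.33 for C1-C8 and a bond order of 1.34 for C7-C2. Partner B has a bond order of 1.37 for C5-C6.

How far has the step come at this point? Along the path the bonds change in one stage, and along the path C1-C5 and C2-C6 change together. Bond by bond, C1-C5 has made 45% of its change in bond order at the transition state, and C2-C6 has made 40% of its change in bond order. The two forming bonds have made 42% of their change in bond order on average. The computed structure has a synchronicity of 0.94 at the transition state. The blind forecast that the transition state would be central holds: the transition state is central.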